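Which bonds have to be made and broken in `[CH:7]#[N+:6][CH2-:1].C/[N:9]=[CH:2]/CC(F)F>>C[N:9]1[CH2:1][N:6]=[CH:7][C@H:2]1CC(F)F`? As drawn, from left to right, this step is a 1,3-dipolar cycloaddition of a nitrile ylide to an imine. Two bonds form, C7-C2 and C1-N9, and no bond breaks outright: C2-N9 drops to a single bond, and the triple bond between C7 and N6 is drawn double in the product.

What does the ylide bring to the step? Its three heavy atoms form a chain of C7, N6 and C1. C7 is a terminal carbon with one hydrogen, triply bonded to N6. N6 carries the formal positive charge, and C1, a methylene end, carries the formal negative charge. The two ends of the chain, C7 and C1, take up the new bonds.

What does the imine bring? Its double bond joins N9 to C2. N9 bears a methyl group. C2 bears one hydrogen and a methylene group attached to a difluoromethyl carbon.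

What is new in the product? A five-membered ring of N9, C1, N6, C7 and C2 closes, and the formal charges are gone. N9 now bears three single bonds, C1 stands between the two nitrogen atoms, and C2 is a stereocentre with the configuration drawn.

The two barriers told here count from the separated molecules; in this class two molecules meet at the saddle point; all at B3LYP-D3(BJ)/def2-SVP, geometries and harmonic frequencies too, as ideal gases at 298.15 K and 1 atm each. The Gibbs free energy of activation is the electronic barrier plus the changes in zero-point energy and thermal enthalpy, plus the entropy term, which is minus the temperature times the change in entropy. In electronic energy the barrier is 3.7 kcal/mol, in free energy 17.3 kcal/mol: this step's correction comes to +13.6 kcal/mol. Two molecules become one unit at the saddle point, so free motion turns into vibration: the entropy term alone comes to +12.5 kcal/mol. Among 30 steps of this class the correction runs from +12.9 kcal/mol to +14.8 kcal/mol in four cases of five, with +13.4 kcal/mol as its median; the step told here lies inside that range. For a further step of the class: its electronic barrier plus 13.4 kcal/mol, margin 1.4 kcal/mol: enough in at least four of five counted steps. Here: 3.7 kcal/mol plus 13.4 kcal/mol makes 17.1 kcal/mol, against 17.3 kcal/mol computed: 0.2 kcal/mol apart, inside the margin.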